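Bonds to make in `Fc1ccc([C:5]#[N+:4][O-:3])cc1.CCO[C:6]#[CH:9]>>CCO[c:6]1[o:3][n:4][c:5](-c2ccc(F)cc2)[cH:9]1`: C5-C9 and O3-C6, both new on the product side. As drawn, from left to right, this step is a 1,3-dipolar cycloaddition of a nitrile oxide to an alkyne.

Bonds to break: none outright. Every pair of labelled atoms joined on the left is still joined on the right.

One reactant is para-fluorobenzonitrile oxide. It has a benzene ring with fluorine at one position and, para to the fluorine, C5 as a ring substituent. C5 is triple-bonded to N4, and N4 is single-bonded to O3. N4 carries the formal positive charge and O3 the formal negative charge.

The other reactant is ethoxyacetylene, a terminal alkyne. C6 and C9 are joined by a triple bond, C6 carries the ethoxy group through its oxygen, and C9 carries the terminal hydrogen.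

The product is an isoxazole, a neutral five-membered ring with one oxygen and one nitrogen side by side. Its ring runs O3, N4, C5, C9, C6 and back to O3. C5-N4 and C9-C6, triple bonds on the left, are ring bonds of the isoxazole on the right.

Substituents on the product ring: C5 bears the para-fluorophenyl group, and C9 bears its one hydrogen. C6 has two oxygens on it, O3 of the ring and the oxygen of the ethoxy group. N4 and O3 have no formal charges on the right.

By reaction energy is meant the difference between the separate, relaxed molecules of the two sides; the energies are electronic, in the gas phase; the two levels differ in how the energy is computed, not in the structures: the geometries are those of B3LYP-D3(BJ)/def2-SVP.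

At B3LYP-D3(BJ)/def2-SVP this step's reaction energy is -90.4 kcal/mol; at ωB97M-V/def2-TZVP it is -94.6 kcal/mol, a shift of -4.2 kcal/mol.

In this class, with 231 steps counted, the shift has its median at -3.5 kcal/mol; -4.5 kcal/mol to -2.6 kcal/mol holds eight of ten; among those counted, this step lies inside that span.

Given a further step of the class, its reaction energy at B3LYP-D3(BJ)/def2-SVP less 3.5 kcal/mol stands for the one at ωB97M-V/def2-TZVP; 1.0 kcal/mol is the margin, that span's farthest reach from its median; the margin tells how well the one level can stand in for the other in this class, not how accurate either is.

Applied to this step, the rule turns -90.4 kcal/mol into -93.9 kcal/mol (less 3.5 kcal/mol), against -94.6 kcal/mol at ωB97M-V/def2-TZVP; the two values lie 0.7 kcal/mol apart, inside the margin.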